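How high is the barrier of the step `[O:5]=[CH2:9].C=[C:6](C)[CH:7](N)[NH2:2]>>C=[C:6](C)[CH2:9][OH:5].[H]/[N:2]=[CH:7]\N`, and what does its transition state look like?

The forecaster could see the structures and the bonds that change, and it could see no number of the calculation. Partner A is `C=[C:6](C)[CH:7](N)[NH2:2]`, which bears N2, H2, C6 and C7, and partner B is `[CH2:9]=[O:5]`, which bears O5 and C9. The drawing settles which bonds are involved. C9-C6 and O5-H2 form, while C6-C7 and H2-N2 break, so two bonds form and two break. C7-N2 rises to a double bond and C9-O5 drops to a single bond. The atoms O5, C9, C6, C7, N2 and H2 make up the ring of six atoms at the transition state. C7 carries a second amino group, and C6 carries a methyl group and keeps its double bond to the methylene end.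

The forecaster reasoned that the second nitrogen on C7 would stabilise the new carbon-nitrogen double bond. It reasoned that this would lower the cost of cleaving C6-C7. The forecaster judged that the carbonyl carbon C9 would be strongly electrophilic and could reach C6 readily. The forecaster reasoned that a carbon-carbon single bond broken in one concerted move would be costly all the same, and that bringing C9 over C6 would add to the bill. The forecaster expected C6-C7 to be stretched but still present at the transition state. The forecaster pictured H2 roughly midway between N2 and O5. The forecaster assumed that bond making and bond breaking would balance, and that the transition state would be central.

For the energies, unless something else is named, an energy here is an electronic energy at ωB97M-V/def2-TZVP on geometries from B3LYP-D3(BJ)/def2-SVP in the gas phase, and a barrier is counted from the complex of the two partners. Over the whole step the calculation gives a reaction energy of -17.3 kcal/mol in electronic energy between the minima at the two ends of the path at ωB97M-V/def2-TZVP//B3LYP-D3(BJ)/def2-SVP in the gas phase. Split into its parts at the saddle point, the 52.1 kcal/mol of electronic energy to distort partner A, the 10.4 kcal/mol of electronic energy to distort partner B and the electronic interaction energy of -25.8 kcal/mol between them add up to the barrier of 36.7 kcal/mol in electronic energy above the separated molecules at B3LYP-D3(BJ)/def2-SVP in the gas phase. The climb that answers the question comes out as a barrier of 46.7 kcal/mol in electronic energy above the complex of the two partners at ωB97M-V/def2-TZVP//B3LYP-D3(BJ)/def2-SVP in the gas phase. The blind forecast of 38.0 kcal/mol for the barrier in electronic energy above the complex of the two partners at ωB97M-V/def2-TZVP//B3LYP-D3(BJ)/def2-SVP in the gas phase lies 8.7 kcal/mol under the calculated value.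

Now the geometry. The optimised structure has C6-C7 at 2.09 Å at the transition state, against C6-C7 at 1.54 Å at the reactant end of the path. The blind forecast of 2.10 Å for C6-C7 at the transition state is 0.01 Å longer than the calculated value and counts as a hit. Around the moving hydrogen, the structure has O5-H2 at 1.61 Å, beside O5-H2 at 0.98 Å at the product end of the path. The blind forecast of 1.30 Å for O5-H2 at the transition state is 0.31 Å shorter than the calculated value. The saddle point itself carries a single imaginary frequency of 564i cm-1.

How far has each bond come? The bond orders are of Wiberg's kind, in the IAO basis and the charges are IAO charges, at B3LYP-D3(BJ)/def2-SVP. C6-C7 stands at 58% of its change in bond order at the transition state, and C9-C6 stands at 46% of its change in bond order. O5-H2 stands at 16% of its change in bond order, and H2-N2 stands at 18% of its change in bond order. On average the four forming and breaking bonds stand at 35% of their change in bond order. The blind forecast that the transition state would be central does not hold: the transition state is early.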